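Groups on the reacting atoms, read from the drawing `FC(F)(F)c1ccc(cc1)CNC(=O)c1cc(ccc1OC)C[CH:7]C(C)C.[CH2:8]=[CH:3]C(=O)OC>>c1(c(ccc(c1)C[C@H:7]([CH2:8][CH:3]C(=O)OC)C(C)C)OC)C(NCc1ccc(cc1)C(F)(F)F)=O`: the radical carbon C7 carries an isopropyl group and a methylene linked to the arene. In the methyl acrylate, C3 bears the ester group and C8 is the bare methylene terminus. C7-C8 forms and C8-C3 turns into a single bond. In the product, C3 carries the radical next to the ester group.

What happens here is an attack of a carbon radical on an alkene with an acceptor group.

The forecaster reasoned that the step should be clearly exothermic, with an early transition state. It reasoned that polarity would help, with a high-lying radical orbital matching a low-lying acceptor orbital of the acrylate. It expected attack at the methylene terminus to add little to the barrier. The forecaster thought that the branching at C7 would raise the barrier slightly. It also reasoned that in the gas phase the large amide-bearing substrate would stick to the acrylate, and it thought that losing part of this attraction at the transition state would add to the barrier. The forecaster concluded that the forming bond would be long, as in other early radical additions to activated alkenes.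

Now the geometry. The optimised structures give C7-C8 of length 2.32 Å in the transition structure, beside a C7-C8 length of 1.55 Å at the product end. The blind guess of 2.30 Å for C7-C8 in the transition structure proved 0.02 Å too short. For the alkene carbons, the structures show C8-C3 measuring 1.32 Å in the path's first minimum, C8-C3 measuring 1.35 Å at the saddle and C8-C3 measuring 1.48 Å at the path's end.

Next, the energies. OrbMol v2 (a neural network potential) provided energies and structures. Values are gas-phase electronic energy, counted from the partners' complex.

How high is the climb? The computation gives a barrier that comes to 5.6 kcal/mol. The blind guess of 8.5 kcal/mol for the barrier turned out 2.9 kcal/mol too high. The start is one located arrangement of the partners, in one conformer, which need not be the lowest.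

Where does the step finish? The overall balance is a reaction energy that comes to -25.6 kcal/mol between the path's two minima. The potential imitates ωB97M-V/def2-TZVPD. The drawing leaves out a hydrogen bond from a hydrogen on nitrogen of the substrate to a carbonyl oxygen of the methyl acrylate, present at the end.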